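`O=C/[CH:2]=[CH:8]/[CH2:4][Si:1](F)(F)F`

The bond to be made is Si1-C2 and the bond to be broken is Si1-C4, in the step `O=C/[CH:2]=[CH:8]/[CH2:4][Si:1](F)(F)F>>O=C[C@@H:2]([CH:8]=[CH2:4])[Si:1](F)(F)F`. The step drawn here, read from left to right, is a 1,3-silyl shift of an allylsilane.

Silicon with its three fluorines starts on the methylene end C4 and finishes on C2, the carbon that bears the carbonyl group. C4-C8 rises to a double bond and C8-C2 drops to a single bond. The whole change takes place within one molecule, and at the saddle point the carbonyl group is s-cis to the reacting double bond beside it.

How high does that saddle point lie, and what exactly does the word barrier stand for here? Which kind of energy is quoted, and from which starting point is it counted?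

Unless something else is named, an energy here is an electronic energy at ωB97M-V/def2-TZVP on geometries from B3LYP-D3(BJ)/def2-SVP in the gas phase and a barrier is counted from the reactant at its lowest located minimum. The climb to the saddle point is a 43.9 kcal/mol barrier above the reactant at its lowest located minimum, in electronic energy at ωB97M-V/def2-TZVP//B3LYP-D3(BJ)/def2-SVP in the gas phase.

What becomes of that figure once the vibrations enter? Zero-point energy comes in at the start of the series, and with it the climb is a 43.4 kcal/mol barrier above the reactant at its lowest located minimum, in electronic energy with zero-point energy at ωB97M-V/def2-TZVP//B3LYP-D3(BJ)/def2-SVP in the gas phase. As a shift, going from electronic energy to electronic energy with zero-point energy at B3LYP-D3(BJ)/def2-SVP in the gas phase moves the barrier, counted from the reactant at its lowest located minimum, by 0.5 kcal/mol: the two values count as about the same.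

And enthalpy? Its count of the same climb is a 42.7 kcal/mol barrier above the reactant at its lowest located minimum, in enthalpy at ωB97M-V/def2-TZVP//B3LYP-D3(BJ)/def2-SVP in the gas phase. As a shift, going from electronic energy to enthalpy at B3LYP-D3(BJ)/def2-SVP in the gas phase lowers the barrier, counted from the reactant at its lowest located minimum, by 1.2 kcal/mol.

What does free energy make of the climb? The count comes out as a 45.4 kcal/mol barrier above the reactant at its lowest located minimum, in free energy (harmonic, 1 atm) at ωB97M-V/def2-TZVP//B3LYP-D3(BJ)/def2-SVP in the gas phase. As a shift, going from electronic energy to free energy (harmonic, 1 atm) at B3LYP-D3(BJ)/def2-SVP in the gas phase raises the barrier, counted from the reactant at its lowest located minimum, by 1.5 kcal/mol.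

How are the soft vibrations handled? The treatment of low modes after Grimme places the entropy of each vibration between that of a harmonic oscillator and that of a free rotor, nearer the rotor the softer the vibration, and it leaves zero-point energy and enthalpy harmonic. With that treatment the climb is a 44.6 kcal/mol barrier above the reactant at its lowest located minimum, in free energy (low modes after Grimme, 1 atm) at ωB97M-V/def2-TZVP//B3LYP-D3(BJ)/def2-SVP in the gas phase.

What does the standard state do to these two free energies? For the harmonic free energy, the other standard state brings a 45.4 kcal/mol barrier above the reactant at its lowest located minimum, in free energy (harmonic, 1 M) at ωB97M-V/def2-TZVP//B3LYP-D3(BJ)/def2-SVP in the gas phase. For the treatment of low modes, it brings a 44.6 kcal/mol barrier above the reactant at its lowest located minimum, in free energy (low modes after Grimme, 1 M) at ωB97M-V/def2-TZVP//B3LYP-D3(BJ)/def2-SVP in the gas phase.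

From where does the count start? Every climb so far starts from the reactant at its lowest located minimum. The path itself has a starting point of its own, and the climb along it is a 42.4 kcal/mol barrier above the minimum at the reactant end of the path, in electronic energy at ωB97M-V/def2-TZVP//B3LYP-D3(BJ)/def2-SVP in the gas phase.

Where does the step lead? The step has a 4.7 kcal/mol reaction energy between the minima at the two ends of the path, in electronic energy at ωB97M-V/def2-TZVP//B3LYP-D3(BJ)/def2-SVP in the gas phase. The same path has a 5.2 kcal/mol reaction energy between the minima at the two ends of the path, in electronic energy at B3LYP-D3(BJ)/def2-SVP in the gas phase.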